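In `C[BH-:5](C)[N+:9](C)=[C:7]1CCC1>>C[B:5](C)[N:9](C)[CH:7]1CCC1`, H5-C7 has to be made and B5-H5 has to be broken. The step drawn here, read from left to right, is a hydride shift from boron to carbon in the Lewis adduct of a borane and an imine. The step starts from the Lewis adduct of the borane and the imine, and the B-N bond stays; the saddle point and the path are computed here for that adduct alone, in the gas phase. On the left, B5 is a boron with four bonds, to two methyl groups, to H5 and to N9, and it bears the formal negative charge. N9 bears the formal positive charge and has a methyl group beside its bonds to B5 and C7. C7-N9 is drawn double in the adduct and drops to a single bond in the product. C7 carries no hydrogen in the adduct, and its other two bonds lead to methylene carbons. The carbon ring of each molecule has four members. The product on the right carries no formal charges. B5 there has three bonds, to two methyl groups and N9, and N9 has three, to a methyl group, B5 and C7. C7 is a ring carbon bearing the former H5. Electronic energies in the gas phase are used throughout; one set of geometries, optimised at B3LYP-D3(BJ)/def2-SVP, serves both levels; reaction energies are differences between the reactant and the product, each at its lowest located minimum. This step's reaction energy is -26.8 kcal/mol at B3LYP-D3(BJ)/def2-SVP and -25.3 kcal/mol at B3LYP-D3(BJ)/def2-TZVP, a shift of +1.5 kcal/mol. Within the class, over 90 counted steps, the shift has a median of +1.3 kcal/mol, eight of ten from +0.9 kcal/mol to +1.6 kcal/mol; this step, one of those counted, lies inside that span. Given a further step of the class, add 1.3 kcal/mol to the value at B3LYP-D3(BJ)/def2-SVP, and the result estimates that step's reaction energy at B3LYP-D3(BJ)/def2-TZVP, give or take 0.4 kcal/mol, as far as that span reaches from the median; the margin tells how well the one level can stand in for the other in this class, not how accurate either is. On this step: -26.8 kcal/mol plus 1.3 kcal/mol gives -25.5 kcal/mol; the value computed at B3LYP-D3(BJ)/def2-TZVP is -25.3 kcal/mol; the difference, 0.2 kcal/mol, is inside the margin.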